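`CCC[Si-:1](CCC)[S@H+:3]CC`

Two propyl groups sit on Si1, an ethyl group sits on S3, and H3 starts out on S3: `CCC[Si-:1](CCC)[S@H+:3]CC>>CCC[SiH:1](CCC)[S:3]CC`. The step drawn here, read from left to right, is a shift of a hydrogen from sulfur to silicon in the Lewis adduct of a silylene with a single thiol molecule, the second half of the insertion into the S-H bond, computed in the gas phase. Left side first. The reactant is one neutral molecule that holds a pair of formal charges: Si1 is drawn with three bonds and a minus charge, and S3 with three bonds and a plus charge. That count and charge leave a lone pair on Si1, implied by the drawing. S3 is drawn with a defined configuration, a stereocentre at sulfur. Now the right side. The product is a neutral silane carrying an ethylthio group, and neither reacting heavy atom has a formal charge: Si1 is drawn with four bonds and S3 with two. On the product side Si1-H3 forms as the new bond, and S3-H3 breaks. H3 lands on the atom that held the minus charge and leaves the atom that held the plus charge. The stereocentre mark at S3 is gone on the right, and the product has none at Si1. In this class one molecule becomes another; for both reaction energies the reactant side's energy is taken off the product side's: a difference between the reactant and the product, each at its lowest located minimum; a single level serves throughout, B3LYP-D3(BJ)/def2-SVP in the gas phase, for geometries and harmonic frequencies too; ideal gases, 1 atm for each species, 298.15 K: so the free energies are defined; the entropy term is the step's change of entropy times minus the temperature, and entropy that is lost gives that term a plus sign. A correction of +1.4 kcal/mol leads from this step's reaction energy of -53.1 kcal/mol in electronic energy to -51.7 kcal/mol in free energy. The entropy term, taken alone, is +1.0 kcal/mol: the number of molecules does not change, so translation stays and most of rotation too; beside the entropy term stands +0.4 kcal/mol of zero-point energy and thermal enthalpy. Class aside, over 17,607 computed steps in which one molecule becomes another, none larger than 26 non-hydrogen atoms, the median correction is +0.1 kcal/mol, four in five from -1.6 kcal/mol to +3.1 kcal/mol; for any such step of a class not counted here the rule by the count of molecules lets the electronic reaction energy stand as the estimate; margin 3.0 kcal/mol. Among 141 counted steps of this class the median correction is +1.3 kcal/mol; +0.5 kcal/mol to +2.2 kcal/mol holds four in five; this step's own correction lies inside that range. On a further step of the class the estimate of the reaction energy in free energy is its electronic reaction energy plus 1.3 kcal/mol, with a margin of 0.9 kcal/mol, which is that range's greatest distance from the median and holds at least four in five of the counted corrections; the margins told here describe the correction's spread, not the reaction energy's accuracy; a class whose margin is over half of its median (0.9 kcal/mol on 1.3 kcal/mol) settles the correction's sign in four cases of five and leaves its size between +0.5 kcal/mol and +2.2 kcal/mol: the sign carries over, the amount does not. Here the rule by the count of molecules leaves -53.1 kcal/mol as it stands, and the calculation gives -51.7 kcal/mol: a gap of 1.4 kcal/mol, inside that rule's margin of 3.0 kcal/mol. By the class's median, -53.1 kcal/mol plus 1.3 kcal/mol, the estimate for this step is -51.8 kcal/mol: a gap of 0.1 kcal/mol to the computed -51.7 kcal/mol, inside the class's margin of 0.9 kcal/mol; on this step the class's rule is the closer of the two.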